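Start with the bonds you have to make and break in this reaction: `C/[N+:5]([CH2-:3])=[CH:4]/[C:8](C)=O.FC(F)(F)[CH:1]=[CH2:7]>>C[N:5]1[CH2:3][CH2:7][C@@H:1](C(F)(F)F)[C@H:4]1[C:8](C)=O`. As drawn, from left to right, this step is a 1,3-dipolar cycloaddition of an azomethine ylide to an alkene. You make two new bonds, C4-C1 and C3-C7, and you break none outright; C1-C7 drops to a single bond. What does each molecule bring to those bonds? Take the ylide. It has a chain of three atoms, C3, N5 and C4, with N5 in the middle. N5 carries a methyl group and the formal positive charge, and it is drawn with a double bond to C4. C3 is a methylene end with two hydrogens and the formal negative charge. C4 bears one hydrogen and an acetyl group, attached through its carbonyl carbon C8, which also carries the oxygen and another methyl group. Now the alkene. C7 is a methylene end with two hydrogens and nothing else. C1 bears one hydrogen and the trifluoromethyl group. Which end meets which? The two methylene ends join in C3-C7, and the two substituted carbons join in C4-C1. What do you hold in the product? You hold a saturated five-membered ring of N5, C3, C7, C1 and C4, with both formal charges gone. N5 now has three single bonds and keeps its methyl group, C1 keeps the trifluoromethyl group, C4 keeps the acetyl group, and C1 and C4 are stereocentres. The calculation treats the exo transition state of this step, with the acetyl carbonyl group s-cis to the C4-N5 double bond. On geometries from B3LYP-D3(BJ)/def2-SVP throughout: electronic energies in the gas phase, with barriers from the complex of the two partners. From the separated molecules this step's barrier at B3LYP-D3(BJ)/def2-SVP reads -1.6 kcal/mol: the minus sign means that the saddle point lies below them; they first bind to a complex 9.3 kcal/mol below them, and from that complex the barriers here are counted. Keep basis-set superposition in mind: with a double-zeta basis, partners that sit close use each other's basis functions, so the complex and the saddle point both come out a few kcal/mol too low relative to the separated molecules. +2.2 kcal/mol: by so much this step's barrier moves from B3LYP-D3(BJ)/def2-SVP, 7.7 kcal/mol, to ωB97M-V/def2-TZVP, 9.9 kcal/mol. Among the 308 steps of its class computed alike the median move is +1.5 kcal/mol; between +0.4 kcal/mol and +2.5 kcal/mol lie eight of ten: this step lies inside that span. What to allow for on a next step of this class computed alike: 1.1 kcal/mol around the barrier at B3LYP-D3(BJ)/def2-SVP with the class's median added, as in eight of ten or more of these steps. On this step itself 7.7 kcal/mol with the median added gives 9.2 kcal/mol, 0.7 kcal/mol from the 9.9 kcal/mol at ωB97M-V/def2-TZVP: within that allowance; taken as it is, the barrier at B3LYP-D3(BJ)/def2-SVP misses that at ωB97M-V/def2-TZVP by 2.2 kcal/mol; this step is one of the 308 steps counted.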